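In `CC[C:5](C)=[N+:3]=[N-:6].C[C:4]#[C:1]CO>>CC[C@:5]1(C)[N:3]=[N:6][C:4](C)=[C:1]1CO`, a methyl and an ethyl group sit on C5 of the diazo compound, a methyl group sits on C4 of the alkyne, and a hydroxymethyl group sits on C1.

As drawn, from left to right, this step is a 1,3-dipolar cycloaddition of a diazo compound to an alkyne.

C5 carries its two alkyl groups and a double bond to N3, and it bears no hydrogen. N3 holds the formal positive charge, and N6, the terminal nitrogen, holds the formal negative charge. The hydroxymethyl group is attached to the triple bond through its methylene carbon, which places the hydroxyl oxygen one carbon away from C1. That oxygen keeps its bonds as drawn, and no hydrogen moves anywhere in the step.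

The two alkyne carbons bear different groups, so the drawn reaction also specifies which end meets which. C5 is joined to C1, the carbon with the hydroxymethyl group, and N6 is joined to C4, the carbon with the methyl group. Two bonds form: C5-C1 and N6-C4. C5-N3 drops to a single bond, and C1-C4 drops from a triple to a double bond. N3-N6 is drawn as a double bond on both sides of the arrow, and the formal charges on N3 and N6 are gone from the product.

New in the product is a five-membered ring of C5, N3, N6, C4 and C1. C5 now bears four different substituents, the methyl group, the ethyl group, N3 and C1, and it is drawn with a defined configuration. C4 bears its methyl group and N6, and C1 bears its hydroxymethyl group and C5.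

Barriers from the separated molecules, in electronic energy, in the gas phase, on geometries optimised at B3LYP-D3(BJ)/def2-SVP.

From M06-2X/def2-TZVP to ωB97M-V/def2-TZVP this step's barrier goes from 14.4 kcal/mol to 12.4 kcal/mol: by -2.0 kcal/mol.

Among the 226 steps of its class computed alike the median move is -1.9 kcal/mol; between -2.4 kcal/mol and -1.4 kcal/mol lie eight of ten: this step lies inside that span.

The barrier at M06-2X/def2-TZVP with the class's median added came within 0.5 kcal/mol of the barrier at ωB97M-V/def2-TZVP in eight of ten or more of these steps: allow for as much on a next step of the class.

For this step too the sum came within the allowance: 12.5 kcal/mol, 0.1 kcal/mol from its barrier at ωB97M-V/def2-TZVP; taken as it is, the barrier at M06-2X/def2-TZVP misses that at ωB97M-V/def2-TZVP by 2.0 kcal/mol; this step is itself among the 226 steps counted.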